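`CC(C)(C)[C:2]1=[CH:6][C@:7]2(F)[C:9](=O)[O:4][C@H:10]1[CH:11]=[CH:3]2>>O=[C:9]=[O:4].CC(C)(C)[c:2]1[cH:10][cH:11][cH:3][c:7](F)[cH:6]1`

`O=[C:9]1[O:4][C@@H:10]2[CH:11]=[CH:3][C@@:7]1(F)[CH:6]=[CH:2]2>>O=[C:9]=[O:4].F[c:7]1[cH:3][cH:11][cH:10][cH:2][cH:6]1`

As drawn, from left to right, either reaction is a retro-Diels-Alder loss of carbon dioxide from the bicyclic adduct of a 2-pyrone and an alkyne.

The tert-butyl member has a tert-butyl group on C2 where the hydrogen member has a hydrogen, and that is the one difference between the two starting materials. Each is a bridged ester. Bridgehead C7 carries the fluorine and bridgehead C10 carries a hydrogen. Three bridges join them: the double bond between C2 and C6, the double bond between C3 and C11, and the ester link between C9 and O4, with C9 as the carbonyl carbon.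

Reading the scheme, the ester bridge is the part that comes off. In both reactions C7-C9 and C10-O4 break, no new bond forms between atoms that were apart, and O4-C9 rises to a double bond. The departing fragment is carbon dioxide. The remaining ring holds six carbons, and it ends up as a benzene ring. Its atoms are C2, C6, C7, C3, C11 and C10.

C2 is in that ring, and neither breaking bond is on it. It sits next to C10, and C6 stands between it and C7. The tert-butyl member gives carbon dioxide and fluorobenzene with a tert-butyl group meta to the fluorine. The hydrogen member gives carbon dioxide and fluorobenzene.

The level and the medium stay the same throughout: B3LYP-D3(BJ)/def2-SVP, in the gas phase; the geometries come from B3LYP-D3(BJ)/def2-SVP for both kinds of energy, the harmonic frequencies from the same level; both members' barriers are counted from the reactant at its lowest located minimum; a gap is called only where it is larger than 1.0 kcal/mol; to get the zero-point-corrected energy, the harmonic vibrations' zero-point energy is added to the electronic energy.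

The barriers in electronic energy are 14.2 kcal/mol for the tert-butyl member and 13.1 kcal/mol for the hydrogen member: the two lie 1.1 kcal/mol apart, and the hydrogen member has the lower barrier.

In the zero-point-corrected energy, the tert-butyl member has a barrier of 12.6 kcal/mol and the hydrogen member one of 11.6 kcal/mol; with 1.0 kcal/mol between the two, the barriers are too close to call.

Going from electronic energy to the zero-point-corrected energy, the barrier of the tert-butyl member moves by -1.6 kcal/mol, that of the hydrogen member by -1.5 kcal/mol: the gap (the hydrogen member's barrier less the tert-butyl member's) goes from -1.1 kcal/mol to -1.0 kcal/mol and so moves by 0.1 kcal/mol.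

For the 329 pairs counted in this class, which 247 reactions make up, the same change of the kind of energy moves a barrier by 1.7 kcal/mol in the median and a pair's gap by 0.1 kcal/mol, sizes without sign; eight of ten gaps move by 0.2 kcal/mol or less; of the 129 pairs with a called gap in electronic energy the order is the same in the zero-point-corrected energy for 123, the other way round for none and too close to call for 6; this pair is among those counted.

Turning to a further pair of the class, the gap in the zero-point-corrected energy is estimated as the gap in electronic energy, plus or minus 0.2 kcal/mol in eight cases of ten; against a gap's 0.1 kcal/mol, a barrier's own median move is 1.7 kcal/mol: twice as much or more; these numbers leave aside how near the harmonic treatment comes to the truth.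

Here the gap moves by 0.1 kcal/mol, which is within the allowance of 0.2 kcal/mol; the hydrogen member has the lower barrier in electronic energy; in the zero-point-corrected energy the two are too close to call.

How often such an estimate holds was counted on some computed cases of the class; for further cases it may hold less often.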